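`Fc1cc(F)cc(-c2cc[n:5][c:1]([N:9]=[N+:7]=[N-:8])c2)c1`

Start with what sits where on the pyridine ring. C1 carries the azide, and right beside C1 is the ring nitrogen N5. The azide is attached through N9, N7 stands in its middle, and N8 is its free end. The difluorophenyl group sits on the ring carbon para to N5. The step as drawn is `Fc1cc(F)cc(-c2cc[n:5][c:1]([N:9]=[N+:7]=[N-:8])c2)c1>>Fc1cc(F)cc(-c2cc[n:5]3[n:8][n:7][n:9][c:1]3c2)c1`.

N5-N8 forms, so the free end of the azide closes onto the ring nitrogen. The product carries a five-membered ring of four nitrogens and one carbon, fused to the six-membered ring. As drawn, from left to right, this step is an azide-tetrazole ring closure.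

From the structures one would expect the azide to have to bend a long way from straight to reach N5. The forecaster reasoned that this bending would be the main cost of the climb. It also expected some of the azide's stabilisation to be given up on the way. The forecaster judged that the aryl group would pull electron density from the ring and should raise the barrier slightly. For the end point, the forecaster reasoned that the new bond and new ring would roughly pay for what the azide and the pyridine give up. The tetrazole would then sit close to the azide, and it should lie mildly downhill.

Now for the calculated picture. What follows is electronic energy at ωB97M-V/def2-TZVP on geometries from B3LYP-D3(BJ)/def2-SVP in the gas phase wherever nothing else is named, with each barrier counted from the reactant at its lowest located minimum. For this closure the calculation gives a barrier of 20.3 kcal/mol in electronic energy above the reactant at its lowest located minimum at ωB97M-V/def2-TZVP//B3LYP-D3(BJ)/def2-SVP in the gas phase. The blind forecast of 24.0 kcal/mol for the barrier in electronic energy above the reactant at its lowest located minimum at ωB97M-V/def2-TZVP//B3LYP-D3(BJ)/def2-SVP in the gas phase lies 3.7 kcal/mol over the calculated value.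

The path has a starting point of its own, and from there the calculation reports a barrier of 20.3 kcal/mol in electronic energy above the minimum at the reactant end of the path at ωB97M-V/def2-TZVP//B3LYP-D3(BJ)/def2-SVP in the gas phase.

A chemist will also ask what happens on changing the method while keeping the structures. On the geometries optimised at B3LYP-D3(BJ)/def2-SVP, the saddle point's and those of the minima on both sides, the barrier in electronic energy above the reactant at its lowest located minimum in the gas phase comes to 20.8 kcal/mol at B3LYP-D3(BJ)/def2-SVP, 21.0 kcal/mol at PBE0-D3(BJ)/def2-SVP, 20.1 kcal/mol at PBE0-D3(BJ)/def2-TZVP, 21.2 kcal/mol at ωB97X-D/6-311+G(d,p) and 20.3 kcal/mol at ωB97M-V/def2-TZVP. Take the method that supplied the geometries as the yardstick. Set against B3LYP-D3(BJ)/def2-SVP, PBE0-D3(BJ)/def2-SVP//B3LYP-D3(BJ)/def2-SVP moves the barrier, counted from the reactant at its lowest located minimum, by 0.2 kcal/mol, which counts as about the same, both in electronic energy in the gas phase. The second comparison goes like this: set against B3LYP-D3(BJ)/def2-SVP, PBE0-D3(BJ)/def2-TZVP//B3LYP-D3(BJ)/def2-SVP moves the barrier, counted from the reactant at its lowest located minimum, by 0.7 kcal/mol, which counts as about the same, both in electronic energy in the gas phase. And for the third, set against B3LYP-D3(BJ)/def2-SVP, ωB97X-D/6-311+G(d,p)//B3LYP-D3(BJ)/def2-SVP moves the barrier, counted from the reactant at its lowest located minimum, by 0.4 kcal/mol, which counts as about the same, both in electronic energy in the gas phase.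

That leaves the tetrazole itself, where the step leads. The closure ends with a reaction energy in electronic energy between the minima at the two ends of the path at ωB97M-V/def2-TZVP//B3LYP-D3(BJ)/def2-SVP in the gas phase that comes to -3.8 kcal/mol. The calculation also reports a reaction energy in electronic energy between the minima at the two ends of the path at B3LYP-D3(BJ)/def2-SVP in the gas phase that comes to 1.7 kcal/mol. The two sides as relaxed molecules show a reaction energy in electronic energy between the separate, relaxed molecules of the two sides at ωB97M-V/def2-TZVP//B3LYP-D3(BJ)/def2-SVP in the gas phase that comes to -3.8 kcal/mol. The blind forecast of -4.0 kcal/mol for the reaction energy in electronic energy between the separate, relaxed molecules of the two sides at ωB97M-V/def2-TZVP//B3LYP-D3(BJ)/def2-SVP in the gas phase lies 0.2 kcal/mol under the calculated value and counts as a hit.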